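A: Begin with what the forecaster could see. It had the two drawn structures, the list of bonds that change, and the question. It had no number of the calculation.

B: And the structures themselves?

A: The reactant is `N[C:5]1(/[C:4]([OH:8])=[CH:7]\O)CC1`. C5 is a carbon of the three-membered ring and bears the amino group. It is bonded to C4, which carries the hydroxyl oxygen O8 and is double-bonded to C7. C7 carries a second hydroxyl group.

B: And on the other side of the arrow?

A: The product is `[H]/[O+:8]=[C-:4]/[CH:7](O)[C:5]1(N)CC1`. C5-C4 breaks and C5-C7 forms, so the ring carbon moves from one end of the double bond to the other. As drawn, C4 is left with a negative formal charge and O8 with a positive one. The three reacting carbons C4, C5 and C7 make a three-membered ring at the saddle point.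

B: How did the forecaster get from there to a barrier?

A: The forecaster reasoned that nothing like a cationic or radical centre would pull the migrating carbon along. It expected C5 to pass through a bridged arrangement, partly bonded to both C4 and C7. The forecaster thought the product, a carbene in its view, should lie a long way above the reactant in energy. It expected the oxygen on C4 to soften that cost and the amino group on C5 to trim the barrier somewhat. The forecaster assumed that the reverse shift would need a barrier of its own, and it reasoned that this would stack on the cost of the product to give the forward barrier.

B: And the look of the transition state?

A: The forecaster reasoned that a step costing so much energy should have a late transition state. It expected the breaking bond to be stretched beyond a normal single bond, and it guessed that the forming bond would be the shorter of the two.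

B: Now the calculation. What is the geometry at the saddle point?

A: The calculation starts from a C5-C4 distance of 1.50 Å at the reactant end of the path. At the top it gives 1.88 Å for C5-C7 and 1.87 Å for C5-C4 at the transition state.

B: How far have the two bonds changed by then?

A: A convention comes in here: charges are IAO charges and bond orders are Wiberg bond orders in the IAO basis, at B3LYP-D3(BJ)/def2-SVP. By that count C5-C7 has made 51% of its change in bond order at the transition state, and C5-C4 has made 54% of its change in bond order. The calculation also gives a synchronicity of 0.97 at the transition state.

B: Does charge move on the three carbons?

A: For C4 the calculation gives a charge of 0.06 e on C4 at the reactant end of the path and a charge of -0.16 e on C4 at the transition state. For C7 it gives a charge of 0.04 e on C7 at the reactant end of the path and a charge of 0.16 e on C7 at the transition state.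

B: Then the energies. Under which convention?

A: This one: unless something else is named, an energy here is an electronic energy at ωB97M-V/def2-TZVP on geometries from B3LYP-D3(BJ)/def2-SVP in the gas phase, and a barrier is counted from the minimum at the reactant end of the path. The calculation gives a 64.7 kcal/mol barrier in electronic energy above the minimum at the reactant end of the path at ωB97M-V/def2-TZVP//B3LYP-D3(BJ)/def2-SVP in the gas phase. For the whole step it gives a reaction energy of 42.9 kcal/mol in electronic energy between the minima at the two ends of the path at ωB97M-V/def2-TZVP//B3LYP-D3(BJ)/def2-SVP in the gas phase.

B: Take the guesses one at a time. The barrier?

A: On the height, the blind forecast of 68.0 kcal/mol for the barrier in electronic energy above the minimum at the reactant end of the path at ωB97M-V/def2-TZVP//B3LYP-D3(BJ)/def2-SVP in the gas phase came out 3.3 kcal/mol too high.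

B: The position of the saddle point?

A: On that, the blind forecast that the transition state would be late does not hold: this is a central transition state.

B: The forming bond?

A: For that length, the blind forecast of 1.95 Å for C5-C7 at the transition state came out 0.07 Å too long, which counts as a hit.

B: And the breaking bond?

A: There, the forecast of 2.15 Å for C5-C4 came out 0.28 Å too long.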